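What happens in the step `CCC(C)(C)[CH:5]=[O+:3][BH3-:7]>>CCC(C)(C)[CH2:5][O:3][BH2:7]`, and what does its barrier say for a further step of its class? As drawn, from left to right, this step is a hydride shift from boron to carbon in the Lewis adduct of a borane and a carbonyl compound. The bond H7-C5 has to form and B7-H7 has to break. The reactant `[BH3-:7][O+:3]=[CH:5]C(C)(C)CC` is an aldehyde bound through its carbonyl oxygen O3 to the boron B7. O3 carries a formal positive charge and B7 a formal negative one, and B7 bears H7 and two further hydrogens. C5, the carbonyl carbon, bears one hydrogen and a carbon that carries two methyl groups and an ethyl group. In the product `[BH2:7][O:3][CH2:5]C(C)(C)CC`, C5 holds the former H7 beside its original hydrogen, and C5-O3 drops to a single bond. O3 links C5 to B7, which now bears two hydrogens. The product carries no formal charge. Every barrier is taken from the reactant at its lowest located minimum; no structure was relaxed in a solvent model: each such model acts on the gas-phase geometries as they are; all barriers rest on electronic energies from B3LYP-D3(BJ)/def2-SVP. This step's barrier is 15.4 kcal/mol in the gas phase and 18.6 kcal/mol in a conductor-like polarizable continuum model of acetonitrile; the shift with the change of medium is +3.2 kcal/mol. Across the 257 steps counted in this class, this change of medium moves the barrier by +2.8 kcal/mol in the median; +2.0 kcal/mol to +3.4 kcal/mol covers eight of ten steps; this step belongs to those counted and lies within that span. Turning to a further step of this class, the estimate of the barrier in the conductor-like model of acetonitrile is the value in the gas phase plus 2.8 kcal/mol; that estimate has a margin of 0.8 kcal/mol, the span's greatest distance from the median; such a margin leaves the continuum model's own error aside. For the step at hand, 15.4 kcal/mol plus 2.8 kcal/mol gives 18.2 kcal/mol, and the calculation in the conductor-like model of acetonitrile has 18.6 kcal/mol, and that leaves 0.4 kcal/mol, inside the margin; without the 2.8 kcal/mol of the rule the gap is 3.2 kcal/mol.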